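How high is the barrier of this boron step, and how far does the number differ from one level of theory to another?

Begin with the ring of atoms in which the bonds change at the saddle point, and read its members off the reaction as drawn: `CO[B:8](OC)[CH2:5][C:7]#[CH:6].C[CH:9]=[O:2]>>CO[B:8](OC)[O:2][C@@H:9](C)[CH:6]=[C:7]=[CH2:5]`. Going round from boron, that ring at the saddle point runs B8, C5, C7, C6, C9, O2 and back to B8, six atoms in all.

Look at the left side. B8 carries two methoxy groups and the methylene carbon C5, and those two methoxy groups stay on boron throughout. C5 is attached to C7, and C7 is joined by a triple bond to the end carbon C6. In the second molecule, C9 bears a methyl group and is double-bonded to O2. Now the right side. C6-C9 forms, B8-O2 forms and C5-B8 breaks. C7-C5 rises to a double bond, the triple bond C6-C7 becomes a double bond, and O2-C9 drops to a single bond. As drawn, from left to right, this step is a propargylboration of an aldehyde, in which the far end of the triple bond takes the carbonyl carbon over a ring of six.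

The saddle point and the minima on both sides were optimised at B3LYP-D3(BJ)/def2-SVP. Each other level here is a single point: the energy is worked out anew on those fixed geometries. How high is the barrier at each level? And what reaction energy does each level give?

As the convention for what comes, the level is B3LYP-D3(BJ)/def2-SVP in the gas phase and the energies are given in electronic energy, unless something else is named; a barrier is counted from the separated molecules. The reference is a barrier in electronic energy above the separated molecules at B3LYP-D3(BJ)/def2-SVP in the gas phase that comes to 3.7 kcal/mol.

Take the single points one at a time. The opening one brings a barrier in electronic energy above the separated molecules at B3LYP/6-31G(d)//B3LYP-D3(BJ)/def2-SVP in the gas phase that comes to 11.4 kcal/mol. The next brings a barrier in electronic energy above the separated molecules at PBE0-D3(BJ)/def2-SVP//B3LYP-D3(BJ)/def2-SVP in the gas phase that comes to 1.0 kcal/mol. Beside it stands a barrier in electronic energy above the complex of the two partners at PBE0-D3(BJ)/def2-SVP//B3LYP-D3(BJ)/def2-SVP in the gas phase that comes to 8.8 kcal/mol. One caution: in a basis of this size each partner borrows the other's basis functions once the two are close, which lowers the complex and the transition state by a few kcal/mol against the separated molecules (basis-set superposition).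

One level remains to be read. The calculation there has a barrier in electronic energy above the separated molecules at ωB97M-V/def2-TZVP//B3LYP-D3(BJ)/def2-SVP in the gas phase that comes to 9.3 kcal/mol.

Now the two ends of the path, in the same order. The geometry's own level yields a reaction energy in electronic energy between the separate, relaxed molecules of the two sides at B3LYP-D3(BJ)/def2-SVP in the gas phase that comes to -47.6 kcal/mol. The opening single point yields a reaction energy in electronic energy between the separate, relaxed molecules of the two sides at B3LYP/6-31G(d)//B3LYP-D3(BJ)/def2-SVP in the gas phase that comes to -43.0 kcal/mol. The next one has a reaction energy in electronic energy between the separate, relaxed molecules of the two sides at PBE0-D3(BJ)/def2-SVP//B3LYP-D3(BJ)/def2-SVP in the gas phase that comes to -50.1 kcal/mol. The remaining one has a reaction energy in electronic energy between the separate, relaxed molecules of the two sides at ωB97M-V/def2-TZVP//B3LYP-D3(BJ)/def2-SVP in the gas phase that comes to -43.6 kcal/mol.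

Finally, return to the barriers and put each single point beside the reference, keeping that order. Set against B3LYP-D3(BJ)/def2-SVP, B3LYP/6-31G(d)//B3LYP-D3(BJ)/def2-SVP raises the barrier, counted from the separated molecules, by 7.7 kcal/mol, both in electronic energy in the gas phase. For the second one, set against B3LYP-D3(BJ)/def2-SVP, PBE0-D3(BJ)/def2-SVP//B3LYP-D3(BJ)/def2-SVP lowers the barrier, counted from the separated molecules, by 2.7 kcal/mol, both in electronic energy in the gas phase. And for the third, set against B3LYP-D3(BJ)/def2-SVP, ωB97M-V/def2-TZVP//B3LYP-D3(BJ)/def2-SVP raises the barrier, counted from the separated molecules, by 5.6 kcal/mol, both in electronic energy in the gas phase.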